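`c1cc([N+:7]#[C-:6])co1.CS[c:9]1[n:4][n:11][c:2](SC)[n:8][n:10]1`

A methylthio group sits on C2 and another on C9, the two carbons of the tetrazine ring. Each of these carbons has two ring nitrogens beside it: C2 has N8 and N11, and C9 has N4 and N10. In the other molecule, the terminal carbon C6 is bound only to N7, and N7 carries the furyl group.

Here is the step as drawn: `c1cc([N+:7]#[C-:6])co1.CS[c:9]1[n:4][n:11][c:2](SC)[n:8][n:10]1>>CS[C@@:9]12[C:6](=[N:7]c3ccoc3)[C@@:2](SC)([N:11]=[N:4]1)[N:8]=[N:10]2`.

The step drawn here, read from left to right, is a [4+1] cycloaddition of an isocyanide to a 1,2,4,5-tetrazine.

I read the bonds off the two sides. C6-C9 forms and C6-C2 forms. C9-N4, C9-N10, C2-N8 and C2-N11 drop to single bonds. N11-N4 and N10-N8 rise to double bonds. C6 bridges C2 and C9 in the product, and its triple bond to N7 drops to a double bond.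

What would the structures lead one to expect? The forecaster reasoned that the electron-poor tetrazine would lose its aromaticity at low cost. It thought the two methylthio groups would make C2 and C9 less electrophilic and raise the barrier. It expected the furyl group to keep C6 nucleophilic. The forecaster reasoned that two new carbon-carbon bonds and a strong carbon-nitrogen double bond should outweigh the dearomatisation of the ring. It expected a clearly downhill step.

Now I need a convention. Unless something else is named, an energy here is an electronic energy at ωB97M-V/def2-TZVP on geometries from B3LYP-D3(BJ)/def2-SVP in the gas phase and a barrier is counted from the separated molecules. The calculation gives a 19.6 kcal/mol barrier at ωB97M-V/def2-TZVP//B3LYP-D3(BJ)/def2-SVP in the gas phase, in electronic energy, above the separated molecules. The blind forecast of 19.0 kcal/mol for the barrier in electronic energy above the separated molecules at ωB97M-V/def2-TZVP//B3LYP-D3(BJ)/def2-SVP in the gas phase lies 0.6 kcal/mol under the calculated value and counts as a hit.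

I keep this saddle point and change the kind of energy, one term at a time. Zero-point energy is the vibrational energy that a molecule keeps even at absolute zero. With that term, the step has a 20.2 kcal/mol barrier at ωB97M-V/def2-TZVP//B3LYP-D3(BJ)/def2-SVP in the gas phase, in electronic energy with zero-point energy, above the separated molecules. Enthalpy brings a 19.9 kcal/mol barrier at ωB97M-V/def2-TZVP//B3LYP-D3(BJ)/def2-SVP in the gas phase, in enthalpy, above the separated molecules. Free energy comes next, and I find a 31.8 kcal/mol barrier at ωB97M-V/def2-TZVP//B3LYP-D3(BJ)/def2-SVP in the gas phase, in free energy (harmonic, 1 atm), above the separated molecules. The treatment of the low modes gives a 33.5 kcal/mol barrier at ωB97M-V/def2-TZVP//B3LYP-D3(BJ)/def2-SVP in the gas phase, in free energy (low modes after Grimme, 1 atm), above the separated molecules. I turn to the standard state and note a 29.9 kcal/mol barrier at ωB97M-V/def2-TZVP//B3LYP-D3(BJ)/def2-SVP in the gas phase, in free energy (harmonic, 1 M), above the separated molecules. Its partner with the treated low modes is a 31.6 kcal/mol barrier at ωB97M-V/def2-TZVP//B3LYP-D3(BJ)/def2-SVP in the gas phase, in free energy (low modes after Grimme, 1 M), above the separated molecules.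

Now the level of theory. I hold the geometries fixed. One set of structures, the saddle point and the minima on both sides as optimised at B3LYP-D3(BJ)/def2-SVP, gives a barrier in electronic energy above the separated molecules in the gas phase of 15.5 kcal/mol at B3LYP-D3(BJ)/def2-SVP, 16.3 kcal/mol at M06-2X/6-31G(d), 20.8 kcal/mol at M06-2X/def2-TZVP and 19.6 kcal/mol at ωB97M-V/def2-TZVP. I compare two of these with the geometry's own level. With B3LYP-D3(BJ)/def2-SVP as the reference, M06-2X/6-31G(d)//B3LYP-D3(BJ)/def2-SVP moves the barrier, counted from the separated molecules, by no more than 0.8 kcal/mol, in electronic energy in the gas phase: the two values count as about the same. Now the other pairing. With B3LYP-D3(BJ)/def2-SVP as the reference, M06-2X/def2-TZVP//B3LYP-D3(BJ)/def2-SVP gives a barrier, counted from the separated molecules, that is 5.3 kcal/mol higher, in electronic energy in the gas phase.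

Last, I try the continuum models. At B3LYP-D3(BJ)/def2-SVP, in electronic energy, a conductor-like polarizable continuum model of acetonitrile in place of the gas phase moves the barrier, counted from the separated molecules, by 0.5 kcal/mol: the two values count as about the same. Now the second model of that medium. At B3LYP-D3(BJ)/def2-SVP, in electronic energy, the SMD (solvation model based on density) continuum model of acetonitrile in place of the gas phase raises the barrier, counted from the separated molecules, by 1.6 kcal/mol. I move to the other medium. At B3LYP-D3(BJ)/def2-SVP, in electronic energy, a conductor-like polarizable continuum model of toluene in place of the gas phase moves the barrier, counted from the separated molecules, by 0.5 kcal/mol: the two values count as about the same. One model remains. At B3LYP-D3(BJ)/def2-SVP, in electronic energy, the SMD (solvation model based on density) continuum model of toluene in place of the gas phase raises the barrier, counted from the separated molecules, by 2.3 kcal/mol.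

Where does the step lead? The step has a -0.8 kcal/mol reaction energy at ωB97M-V/def2-TZVP//B3LYP-D3(BJ)/def2-SVP in the gas phase, in electronic energy, between the separate, relaxed molecules of the two sides. The blind forecast of -30.0 kcal/mol for the reaction energy in electronic energy between the separate, relaxed molecules of the two sides at ωB97M-V/def2-TZVP//B3LYP-D3(BJ)/def2-SVP in the gas phase lies 29.2 kcal/mol under the calculated value. The path shows a 7.1 kcal/mol reaction energy at ωB97M-V/def2-TZVP//B3LYP-D3(BJ)/def2-SVP in the gas phase, in electronic energy, between the minima at the two ends of the path. I also find an 11.1 kcal/mol reaction energy at B3LYP-D3(BJ)/def2-SVP in the gas phase, in electronic energy, between the minima at the two ends of the path.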